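`O=[C:3]=[CH:8]Cl.CC(C)=[C:9]=[O:4]`

One chlorine and one hydrogen sit on C8 of the first ketene, and two methyl groups sit on the carbon next to C9 of the second. The reaction as drawn is `O=[C:3]=[CH:8]Cl.CC(C)=[C:9]=[O:4]>>CC(C)=[C:9]1[C@@H:8](Cl)[C:3](=O)[O:4]1`. As drawn, from left to right, this step is a [2+2] cycloaddition of two ketenes to a 4-alkylidene beta-lactone (the diketene type).

Take the molecules in turn. In `O=[C:3]=[CH:8]Cl`, C3 is double-bonded to C8 and carries an oxygen that has no label. That oxygen stays on C3 as a carbonyl oxygen through the step. In `CC(C)=[C:9]=[O:4]`, C9 is the middle atom of a chain joined by double bonds, with O4 at one end and the carbon bearing the two methyl groups at the other. The methyl groups belong to none of the bonds that change, and neither do the chlorine and the hydrogen on C8.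

Four bonds change. C8-C9 forms and joins the two molecules through carbon. C3-O4 forms and joins them a second time, through the oxygen of the second ketene. C8-C3 drops to a single bond. C9-O4 drops to a single bond. The double bond between C9 and the carbon bearing the methyl groups stands as drawn on both sides of the arrow.

What is new in `CC(C)=[C:9]1[C@@H:8](Cl)[C:3](=O)[O:4]1` is a four-membered ring of C9, C8, C3 and O4. That double bond now lies outside the ring, on C9. C3 bears the carbonyl oxygen and the ring oxygen O4. C8 is a stereocentre, drawn as one configuration, with its chlorine and hydrogen.

Barriers from the separated molecules, in electronic energy, in the gas phase, on geometries optimised at B3LYP-D3(BJ)/def2-SVP. At B3LYP/def2-SVP this step's barrier is 22.1 kcal/mol, at B3LYP-D3(BJ)/def2-SVP 16.5 kcal/mol: a move by -5.6 kcal/mol. That move has a median of -6.1 kcal/mol in its class (266 steps computed alike) and runs from -7.6 kcal/mol to -4.8 kcal/mol in eight of ten: this step lies inside that span. In eight of ten or more of these steps the class's median, added to the barrier at B3LYP/def2-SVP, gave the barrier at B3LYP-D3(BJ)/def2-SVP to within 1.5 kcal/mol: on a next step of the class computed alike allow for that much. Tried on this step: 16.0 kcal/mol expected, 16.5 kcal/mol found at B3LYP-D3(BJ)/def2-SVP: off by 0.5 kcal/mol, inside the allowance.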